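Question: what does "the barrier" mean for the transfer of an oxygen atom from `C[C:5](=[O:7])[O:8][OH:10]` to `C/[CH:9]=[CH:1]/Br`, and how does its value depend on the kind of energy and on the starting point of the count?

In the alkene, C9 carries a methyl group and C1 carries a bromine atom. In the peracid, O10 bears H10 and is joined to O8, which sits on the carbonyl carbon C5 next to O7. C9-O10 and C1-O10 form, O10-O8 and O10-H10 break, and H10-O7 forms, giving `C[C@@H]1O[C@H]1Br` and `CC(=O)O`.

The forecaster reasoned that the methyl group would help the attack on oxygen, while the bromine on C1 would deactivate the double bond. It reasoned that the alkene should react about like an unsubstituted terminal one, and it expected an ordinary barrier for a peracid of moderate reactivity. For the reaction energy, the forecaster argued that the exchange of a pi bond and a weak peroxide bond for two carbon-oxygen sigma bonds should release much energy, and that the bromine on the ring carbon would take a small part of it back.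

A convention comes before any energy: what follows is electronic energy at ωB97M-V/def2-TZVP on geometries from B3LYP-D3(BJ)/def2-SVP in the gas phase wherever nothing else is named, with each barrier counted from the separated molecules. The saddle point then stands for a barrier of 27.0 kcal/mol in electronic energy above the separated molecules at ωB97M-V/def2-TZVP//B3LYP-D3(BJ)/def2-SVP in the gas phase. Concerning this height, the blind forecast of 19.0 kcal/mol for the barrier in electronic energy above the separated molecules at ωB97M-V/def2-TZVP//B3LYP-D3(BJ)/def2-SVP in the gas phase came out 8.0 kcal/mol too low. The blind forecast of -52.0 kcal/mol for the reaction energy in electronic energy between the separate, relaxed molecules of the two sides at ωB97M-V/def2-TZVP//B3LYP-D3(BJ)/def2-SVP in the gas phase came out 0.8 kcal/mol too low, which counts as a hit.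

Now the kind of energy. Zero-point energy is the vibrational energy that a molecule keeps even in its lowest state. With it included, going from electronic energy to electronic energy with zero-point energy at B3LYP-D3(BJ)/def2-SVP in the gas phase moves the barrier, counted from the separated molecules, by 0.2 kcal/mol, which counts as about the same. For the enthalpy, going from electronic energy to enthalpy at B3LYP-D3(BJ)/def2-SVP in the gas phase moves the barrier, counted from the separated molecules, by 0.2 kcal/mol, which counts as about the same. In the harmonic treatment, going from electronic energy to free energy (harmonic, 1 atm) at B3LYP-D3(BJ)/def2-SVP in the gas phase raises the barrier, counted from the separated molecules, by 10.7 kcal/mol. With the low modes treated after Grimme, the calculation yields a barrier of 39.0 kcal/mol in free energy (low modes after Grimme, 1 atm) above the separated molecules at ωB97M-V/def2-TZVP//B3LYP-D3(BJ)/def2-SVP in the gas phase. Changing the standard state leaves a barrier of 37.1 kcal/mol in free energy (low modes after Grimme, 1 M) above the separated molecules at ωB97M-V/def2-TZVP//B3LYP-D3(BJ)/def2-SVP in the gas phase.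

Finally the starting point of the count. The two partners form a complex, and from there the same saddle point means a barrier of 31.2 kcal/mol in electronic energy above the complex of the two partners at ωB97M-V/def2-TZVP//B3LYP-D3(BJ)/def2-SVP in the gas phase.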